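`CC(C)(C)/[CH:1]=[CH:9]/[CH:8]=[CH2:7].FC[CH:2]=[O:4]>>CC(C)(C)[C@@H:1]1[CH:9]=[CH:8][CH2:7][O:4][C@H:2]1CF`

`[CH2:1]=[CH:9][CH:8]=[CH2:7].FC[CH:2]=[O:4]>>FC[C@@H:2]1[CH2:1][CH:9]=[CH:8][CH2:7][O:4]1`

Taken from left to right as drawn, each of the two reactions is a hetero-Diels-Alder reaction of a diene with a heterodienophile.

Same in the tert-butyl member and the hydrogen member: the left-hand side holds one aldehyde, with C2 double-bonded to O4 and a fluoromethyl group on C2. Beside it stands a diene, the chain C1, C9, C8, C7, with double bonds at C1-C9 and C8-C7 and a single bond at C9-C8. The right-hand side of each reaction is one molecule with a six-membered ring, made up of C1, C9, C8, C7, O4 and C2. Two bonds form: C1-C2 and C7-O4. C1-C9, C8-C7 and C2-O4 each drop to a single bond, and C9-C8 rises to a double bond. Three double bonds are gone, then, and one new one stands in the ring. The one group that is changed sits on C1, an atom whose bonds change: the tert-butyl member carries a tert-butyl group there, the hydrogen member a hydrogen atom. On the left-hand side that group is on the end carbon of the diene. On the right-hand side it is on the ring carbon bonded to C2 and C9.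

Lower means more negative or less positive, and a lower member is named only where the two differ by more than 1.0 kcal/mol; either member's reaction energy is a difference between the separate, relaxed molecules of the two sides: right-hand side less left-hand side; at neither level is a structure relaxed again: reactants and products stand as optimised at B3LYP-D3(BJ)/def2-SVP; what is compared throughout is the electronic reaction energy in the gas phase.

The tert-butyl member's reaction energy at B3LYP-D3(BJ)/def2-SVP amounts to -26.8 kcal/mol, the hydrogen member's to -30.0 kcal/mol: the hydrogen member is lower in reaction energy by 3.2 kcal/mol.

Taken at B3LYP-D3(BJ)/def2-TZVP, the reaction energy is -18.0 kcal/mol in the tert-butyl member's case and -22.6 kcal/mol in the hydrogen member's; the difference comes to 4.6 kcal/mol, and the lower value belongs to the hydrogen member.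

On paper, the hydrogen member's reaction forwards and the tert-butyl member's backwards add up to an exchange, whose energy is the hydrogen member's reaction energy less the tert-butyl member's.

On going from B3LYP-D3(BJ)/def2-SVP to B3LYP-D3(BJ)/def2-TZVP the reaction energy of the tert-butyl member shifts by +8.8 kcal/mol, the one of the hydrogen member by +7.4 kcal/mol: the difference goes from -3.2 kcal/mol to -4.6 kcal/mol, a change of 1.4 kcal/mol.

For 1,499 counted pairs from 1,358 reactions of the class, a pair's difference changes by a median of 0.5 kcal/mol, against 7.2 kcal/mol for a reaction energy alone, both as sizes; in eight pairs out of ten the change is 1.1 kcal/mol or less; a lower member can be named at B3LYP-D3(BJ)/def2-SVP in 1,075 pairs: at B3LYP-D3(BJ)/def2-TZVP the same member is lower in 990, the other in 3, and the call is too close in 82; the pairs counted for the class include this pair.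

If a pair is a new one of this class, the difference at B3LYP-D3(BJ)/def2-TZVP can be put equal to the one at B3LYP-D3(BJ)/def2-SVP, a rule that is off by 1.1 kcal/mol or less eight times out of ten; the ranking is kept in 990 of 1,075 ranked pairs; single reaction energies are shifted at least twice as much, 7.2 kcal/mol against 0.5 kcal/mol in the median; the accuracy of either level is not what these counts test.

The rule, applied to this pair, misses by 1.4 kcal/mol, outside the 1.1 kcal/mol allowed; at B3LYP-D3(BJ)/def2-SVP as at B3LYP-D3(BJ)/def2-TZVP, the lower reaction energy belongs to the hydrogen member.

How often such an estimate holds was counted on some computed cases of the class; for further cases it may hold less often.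

With the geometries unchanged, a better level, ωB97M-V/def2-TZVP, gives reaction energies of -26.2 kcal/mol for the tert-butyl member and -29.8 kcal/mol for the hydrogen member.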